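`Cl[C:6]#[N+:5][O-:3].O=C1C=C(F)C(=O)[CH:9]=[CH:1]1`

Five atoms make up the ring in which the bonds change: O3, N5 and C6 from one molecule, C1 and C9 from the other. The whole reaction is drawn as `Cl[C:6]#[N+:5][O-:3].O=C1C=C(F)C(=O)[CH:9]=[CH:1]1>>O=C1C=C(F)C(=O)[C@@H:9]2[O:3][N:5]=[C:6](Cl)[C@H:1]12`.

One molecule, `Cl[C:6]#[N+:5][O-:3]`, is a short open chain. A chlorine atom sits on C6, C6 is joined to N5, and N5 is joined to O3, with a positive formal charge on N5 and a negative formal charge on O3.

The other molecule, `O=C1C=C(F)C(=O)[CH:9]=[CH:1]1`, is a fluorobenzoquinone: a six-membered ring with two carbonyl groups, separated on each side by two ring carbons, and two carbon-carbon double bonds. One of these double bonds joins C1 and C9, each of which carries one hydrogen. C1 and C9 are each attached to a carbonyl carbon. The carbonyl carbon next to C9 has as its other ring neighbour the carbon that bears the fluorine, and that carbon is doubly bonded to a ring carbon with one hydrogen.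

Two bonds form in this step: C6-C1 links the chlorine-bearing carbon to the quinone ring, and O3-C9 links the oxygen end of the chain to the neighbouring ring carbon. C1-C9 drops to a single bond, and C6-N5, drawn triple in the reactant, is drawn double in the product.

The product, `O=C1C=C(F)C(=O)[C@@H:9]2[O:3][N:5]=[C:6](Cl)[C@H:1]12`, is a neutral bicycle. Its new five-membered ring runs O3, N5, C6, C1, C9, and it shares C1 and C9 with the six-membered ring. The chlorine stays on C6. C1 and C9 are now stereocentres, each still carrying its hydrogen. The six-membered ring keeps both carbonyl groups and the fluorine-bearing double bond, which stand in the product as they stand in the quinone.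

54 reactions that we have computed ourselves make up a card of this reaction's class: each, as drawn, a 1,3-dipolar cycloaddition of a nitrile oxide to an alkene, each with a path that joins its two ends; all of them pair a nitrile oxide with a doubly activated cyclic alkene. At ωB97M-V/def2-TZVP//B3LYP-D3(BJ)/def2-SVP in the gas phase, all energies are electronic; a barrier counts from the separated molecules. The card's barriers have a median of 7.4 kcal/mol; eight of ten lie between 5.1 kcal/mol and 12.6 kcal/mol. Tried on its own members, each left out in turn, the median of the others misses the calculated barrier by 2.3 kcal/mol on the mean; 56% of these estimates lie within two kcal/mol. Made without this reaction, the estimate is 7.5 kcal/mol. The barrier from the calculation itself is 5.9 kcal/mol. That lies inside the span of the card's middle eight tenths. The estimate came out 1.6 kcal/mol too high, a miss smaller than the card's mean error of 2.3 kcal/mol. At the saddle point, C6-C1 measures 2.11 Å to 2.24 Å in eight of ten of the card's reactions, 2.16 Å by the card's estimate and 2.22 Å in the calculation; O3-C9 measures 2.20 Å to 2.38 Å in eight of ten of the card's reactions, 2.29 Å by the card's estimate and 2.35 Å in the calculation. Judged by how far the bond changes have come, the transition state is early.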